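`C/[N+:9]([CH2-:2])=[CH:7]/C#N.CC(=O)N[CH:4]=[CH2:8]`

Two groups stand at the reacting atoms in the reaction as drawn, a cyano group on C7 and an acetamido group on C4: `C/[N+:9]([CH2-:2])=[CH:7]/C#N.CC(=O)N[CH:4]=[CH2:8]>>CC(=O)N[C@H:4]1[CH2:2][N:9](C)[C@@H:7](C#N)[CH2:8]1`. As drawn, from left to right, this step is a 1,3-dipolar cycloaddition of an azomethine ylide to an alkene. The ylide `C/[N+:9]([CH2-:2])=[CH:7]/C#N` is a chain of three atoms, C2, N9 and C7. N9 carries a methyl group and a formal positive charge and is double-bonded to C7, which holds one hydrogen beside its cyano group. C2 is a methylene end with a formal negative charge, singly bonded to N9. The alkene `CC(=O)N[CH:4]=[CH2:8]` is an acetamide whose nitrogen bears a vinyl group: C4 is the alkene carbon bonded to that nitrogen, and C8 is the methylene end. The product `CC(=O)N[C@H:4]1[CH2:2][N:9](C)[C@@H:7](C#N)[CH2:8]1` is a neutral molecule built on a saturated five-membered ring of four carbons and one nitrogen. C7-C8 forms between the cyano-bearing carbon of the ylide and the methylene end of the alkene. C2-C4 forms between the methylene end of the ylide and the amide-bearing carbon of the alkene. C8-C4 drops to a single bond. The carbon-nitrogen double bond of the ylide is a single bond on the product side, and N9 there is a neutral amine nitrogen. No connection between atoms is gone on the product side. C4 and C7 are stereocentres in the drawn product, each with one hydrogen, one substituent and two ring bonds. All energies are electronic energies in the gas phase; a reaction energy is the difference between the separate, relaxed molecules of the two sides; the two levels differ in how the energy is computed, not in the structures: the geometries are those of B3LYP-D3(BJ)/def2-SVP. From B3LYP-D3(BJ)/def2-SVP to ωB97M-V/def2-TZVP this step's reaction energy goes from -54.9 kcal/mol to -62.2 kcal/mol; the shift is -7.3 kcal/mol. In this class, with 449 steps counted, the median shift is -6.9 kcal/mol and eight of ten fall between -8.5 kcal/mol and -5.0 kcal/mol; this step is among those counted and lies inside that span. For a further step of this class, the estimate of the reaction energy at ωB97M-V/def2-TZVP is the value at B3LYP-D3(BJ)/def2-SVP less 6.9 kcal/mol, with a margin of 1.9 kcal/mol, that span's farthest reach from its median; that margin is on the change of level alone. Worked on this step, -54.9 kcal/mol less 6.9 kcal/mol makes -61.8 kcal/mol; at ωB97M-V/def2-TZVP the calculation gives -62.2 kcal/mol, a gap of 0.4 kcal/mol, inside the margin.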